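`CO/[C:7](=[N:6]\C)[N-:8][N+:3]#[C:5]c1cc(F)cc(F)c1`

Groups at the reacting atoms, read off the drawing: C5 carries a difluorophenyl group with both fluorines meta to the point of attachment, N6 carries a methyl group, and C7, the neighbour of N6, carries a methoxy group. The reaction as drawn is `CO/[C:7](=[N:6]\C)[N-:8][N+:3]#[C:5]c1cc(F)cc(F)c1>>CO[c:7]1[n:6](C)[c:5](-c2cc(F)cc(F)c2)[n:3][n:8]1`. The left side is `CO/[C:7](=[N:6]\C)[N-:8][N+:3]#[C:5]c1cc(F)cc(F)c1`, an open chain in which N6, C7, N8, N3 and C5 stand in a row. The right side is `CO[c:7]1[n:6](C)[c:5](-c2cc(F)cc(F)c2)[n:3][n:8]1`, one molecule with a five-membered ring of carbon and nitrogen atoms. The step drawn here, read from left to right, is a ring closure of an N-imidoyl nitrile imine to a 4H-1,2,4-triazole.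

One molecule stands on each side, and the two are isomers. The chain carries two formal charges on neighbouring atoms, plus on N3 and minus on N8, and the product as drawn carries none. At the ends of the row, a triple bond ties C5 to N3 and a double bond ties N6 to C7. C5 and N6 are the end atoms of the row, so a bond between them closes the ring. C5-N6 is the one new bond, and no pair of atoms loses its bond outright. The other changes are changes of bond order. With the ring written in localised double bonds, C7-N6 drops to a single bond, N8-C7 rises to a double bond, and C5-N3 goes from triple to double.

Geometries, harmonic frequencies and energies are all computed at B3LYP-D3(BJ)/def2-SVP in the gas phase; the class is one in which one molecule becomes another; a reaction energy here is the product side's energy less the reactant side's, taken between the reactant and the product, each at its lowest located minimum. For this step the calculation gives a reaction energy of -52.0 kcal/mol in electronic energy and of -49.5 kcal/mol with zero-point energy: its correction is +2.5 kcal/mol. The correction is a change in zero-point energy, the energy that every vibration keeps even at absolute zero: as many molecules leave as entered, and what changes is how stiff the vibrations are. Class aside, over 17,607 computed steps in which one molecule becomes another, none larger than 26 non-hydrogen atoms, the corrections centre on a median of 0.0 kcal/mol, with four in five between -0.9 kcal/mol and +1.9 kcal/mol; a step of an unknown class can go by the rule by the count of molecules: its electronic reaction energy alone, with a margin of 1.9 kcal/mol. In this class by itself 65 steps are counted: a median correction of +2.4 kcal/mol, with four in five from +2.1 kcal/mol to +2.7 kcal/mol; the step told here stands inside that range. The class's own rule puts the reaction energy with zero-point energy of a further step of the class at its electronic reaction energy plus 2.4 kcal/mol, margin 0.3 kcal/mol, that range's farthest reach from its median, which covers at least four in five of the counted steps; both margins are on the correction between the two kinds of energy, neither on the level's own error. On this step the rule by the count of molecules adds nothing: -52.0 kcal/mol against -49.5 kcal/mol computed, 2.5 kcal/mol apart, outside the count's margin of 1.9 kcal/mol. With the class known, -52.0 kcal/mol plus 2.4 kcal/mol comes to -49.6 kcal/mol, which leaves 0.1 kcal/mol to the computed -49.5 kcal/mol, inside the class's margin of 0.3 kcal/mol; the nearer estimate is the class's. On the same geometries the more reliable ωB97M-V/def2-TZVP gives this step an electronic reaction energy of -59.8 kcal/mol.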